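On both sides of the step the same atoms stay bonded to the same partners, and every ring, substituent and amide link is carried through unchanged. The molecule is `C[O:6][c:3]1ccc[c:10]([O:1]C)[c:9]1-[c:7]1[cH:8]c2ncnc(N3CCN(C(=O)c4oc([N+]([O-])=O)cc4)CC3)c2c[c:4]1[Cl:5]`. The neural network potential OrbMol v2 produced coordinates and energies. The moving part is C9-C7, the single bond joining a benzene ring to the carbocyclic ring of a quinazoline. The motion is the passage of two joined aromatic rings through a common plane. The pyrimidine ring of the quinazoline carries a piperazine through nitrogen, and the opposite piperazine nitrogen bears a carbonyl group attached to a furan ring with a nitro group. That arm stands away from the axis, and the atoms to follow are those flanking C9 and C7. Of the four atoms beside the axis, C3 bears a methoxy group, C10 bears a methoxy group, C4 bears a chlorine and C8 bears a hydrogen. Going through the plane brings C3 past C8 and C10 past C4. How far from the plane do the rings stand at each of the three points? Does the axis bond stretch at the top, and does the angle at C7 give way? How near do the passing atoms come to each other? How tall is the barrier, and do the two ends lie level? The twist about C9-C7 is about 70° in the starting form, 13° at the top of the barrier and about 75° in the final form. The torsion C3-C9-C7-C4 measures 168° at the top of the barrier. C9-C7 goes from 1.49 Å through 1.51 Å at the top of the barrier to 1.49 Å. The angle C9-C7-C8 reads 116° at the top of the barrier, against 121° in the starting form and 121° in the final form. Where C3 passes C8, the nearest approach is O6···H8 at 1.98 Å. At the top of the barrier, where C10 meets C4, O1···Cl5 is down to 2.64 Å. The potential was built to copy ωB97M-V/def2-TZVPD. The energies follow along this same path, from the starting form across the top to the final form. Energies are gas-phase electronic energy, measured from the starting minimum, where nothing else is named. The path crosses a 31.2 kcal/mol barrier in electronic energy, alongside a barrier of 32.1 kcal/mol in free energy at 298 K, low modes treated after Grimme. The barrier comes from one starting conformer. End minus start comes to 0.1 kcal/mol in electronic energy, and the two count as level. The free energy of the step at 298 K comes to -0.2 kcal/mol. Turning the other way sends C3 past C4 and C10 past C8, with a methoxy group meeting the chlorine on that route as well. A turn in the opposite sense is equivalent in the drawing, as one ring is symmetric about the axis, and was not computed.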